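`[Ni:3](<-[C:5]1N(C=CN1c1c(C)cccc1C)c1c(cccc1C)C)([Cl:1])[CH2:6][CH2:4]c1ccc2C(/C(=N/Nc3cc(C)ccc3)C(Nc2c1)=O)=O`

Next to the nickel, Ni3, sit the ring carbon C5, the chloride Cl1 and the chain carbon C6, and from C6 the chain runs on to C4, which carries the hydrogen H4 and an aryl ring. That aryl ring is the benzene half of a fused pair. Its partner is a six-membered lactam with a ketone in the ring, and a hydrazone carbon sits between the ketone and the amide carbonyl. The hydrazone arm ends in a methylphenyl group. Here is the step as drawn, start first, end second: `[Ni:3](<-[C:5]1N(C=CN1c1c(C)cccc1C)c1c(cccc1C)C)([Cl:1])[CH2:6][CH2:4]c1ccc2C(/C(=N/Nc3cc(C)ccc3)C(Nc2c1)=O)=O>>[NiH:3]<-1(<-[CH:4](c2cc3c(C(/C(C(=O)N3)=N/Nc3cccc(c3)C)=O)cc2)=[CH2:6]1)([Cl:1])<-[C:5]1N(C=CN1c1c(C)cccc1C)c1c(C)cccc1C`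

What happens here is a beta-hydride elimination at nickel. Take the metal first. In the starting complex Ni3 holds a dixylyl imidazolylidene carbene and chloride. The carbene carbon C5 sits in a five-membered ring between its two nitrogens. Both geometries and energies were obtained with a neural network potential, OrbMol v2.

Which atoms change partners? By the drawing, Ni3-H4 forms while C4-H4 breaks; C4 joins Ni3 as part of the bound alkene. In the drawn end form, C6 stays bonded to C4, and the aryl ring stays on C4. The fused rings, the hydrazone arm, the carbene and the chloride all come through the drawing unchanged. What else holds the chain at the start, beyond the bond from Ni3 to C6? Though it is not drawn, at the start H4 and C4 are already held by Ni3, an agostic contact. Where do the groups stand around the metal, and was another arrangement computed? On Ni3, C6 lies opposite C5 at the start and the former H4 opposite Cl1 at the end, and no rearranged form was computed. Which spin state applies? The complex was taken as a singlet throughout.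

Now the shape at the three points, with the travelling hydrogen first. Ni3-H4 is 1.62 Å in the first minimum, 1.44 Å in the transition structure and 1.44 Å in the second minimum. C4-H4 is 1.22 Å in the first minimum. No length is given for C4-H4 in the transition structure, where the method is less sure. Turn next to the metal and the chain. In the first minimum Ni3-C4 reads 2.11 Å. Ni3-C6 is 1.89 Å in the first minimum and 2.00 Å at the saddle. C6-C4 is 1.40 Å in the transition state, against 1.48 Å in the first minimum and 1.36 Å in the second minimum. The groups that stay on the metal follow. Ni3-Cl1 is 2.18 Å in the first minimum, 2.24 Å in the transition state and 2.27 Å in the second minimum. In the first minimum Ni3-C5 is 1.96 Å, at the transition state 1.91 Å, in the second minimum 1.87 Å. The angle C6-Ni3-Cl1 goes from 97° through 92° in the transition state to 89°.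

OrbMol v2 aims to copy ωB97M-V/def2-TZVPD, and a small network taught at that level on like steps corrected the electronic energies. Now for the energies of the step. Gas-phase electronic energy is meant, measured from the starting form, except where stated. The step has a 2.9 kcal/mol barrier in electronic energy. The barrier rests on a single initial conformer. The end lies at -0.1 kcal/mol in electronic energy against the start, which counts as level. One barrier of the step, forward or back, lies near the error of the method. Zero-point energy is not part of the electronic energies, and a hydrogen moves in this step. The correction enters the electronic energy only, and the thermal terms are the potential's own. The step also has an activation barrier of 2.9 kcal/mol in free energy (298 K, one atmosphere, Grimme's treatment of low modes). In free energy at 298 K the end lies at 1.1 kcal/mol against the start.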